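The step begins with an anion and ends in two separate fragments: `C[C:3](=O)[O:1][N-:5][C:8](=[O:2])[C:4]1(c2ccc(F)cc2)CC1>>C[C:3](=O)[O-:1].Fc1ccc([C:4]2([N:5]=[C:8]=[O:2])CC2)cc1`. In the drawn reactant, N5 carries the formal negative charge and has two neighbours: O1 of the acetoxy group and the carbonyl carbon C8. C8 is also joined to C4, which bears a fluorophenyl group. The reactant holds a three-membered ring of carbon atoms, and C4 is one of its members.

The step drawn here, read from left to right, is a Lossen rearrangement of an O-acyl hydroxamate anion to an isocyanate and a carboxylate ion.

Reading across the arrow, C4-N5 forms, while C4-C8 and N5-O1 break. C4 thus passes from C8 to N5, and C8-N5 rises to a double bond. O1 stays bound to C3 and departs in the carboxylate ion. Three bonds are involved, which leaves several questions open. Do these changes share one saddle point, or does an intermediate separate them? How far has each bond come at the saddle point, and does one of the two breaking bonds give way first?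

The path has a single stage. The two bonds that must break start out with C4-C8 measuring 1.53 Å at the reactant end of the path and N5-O1 measuring 1.45 Å. The saddle point shows C4-N5 at 2.02 Å and C4-C8 at 1.69 Å and N5-O1 at 2.15 Å at the transition state. The new bond ends up with C4-N5 measuring 1.43 Å at the product end of the path.

To compare progress across the three bonds, a common measure is needed: by bond order is meant the Wiberg bond order in the IAO basis, by charge the IAO charge, at B3LYP-D3(BJ)/ma-def2-SVP (with p functions on hydrogen). N5-O1 has made 72% of its change in bond order at the transition state. For the other two, C4-C8 has made 37% of its change in bond order, and C4-N5 has made 30% of its change in bond order. Along the path N5-O1 changes before C4-N5, and along the path C4-C8 lags behind N5-O1. The bond order of N5-O1 at the transition state, 0.25, is smaller than that of C4-C8, 0.58. Where on the path does this structure lie? The saddle point is central, and on average the three forming and breaking bonds stand at 46% of their change in bond order at the transition state.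

Where does the negative charge stand along the way? The path opens with -0.40 e on N5 at the reactant end of the path and -0.28 e on O1. The saddle point has -0.30 e on N5 at the transition state and -0.59 e on O1.

How high is this saddle point, and where does the step end? Unless something else is named, barriers are counted from the minimum at the reactant end of the path and given in free energy (low modes after Grimme, 1 atm), in a conductor-like polarizable continuum model of water, at ωB97M-V/def2-TZVP//B3LYP-D3(BJ)/ma-def2-SVP (with p functions on hydrogen); the geometries were optimised in that medium too. The calculation gives a 25.0 kcal/mol barrier above the minimum at the reactant end of the path, in free energy (low modes after Grimme, 1 atm) at ωB97M-V/def2-TZVP//B3LYP-D3(BJ)/ma-def2-SVP (with p functions on hydrogen) in a conductor-like polarizable continuum model of water. The step closes with a reaction energy of -32.4 kcal/mol between the minima at the two ends of the path, in free energy (low modes after Grimme, 1 atm) at ωB97M-V/def2-TZVP//B3LYP-D3(BJ)/ma-def2-SVP (with p functions on hydrogen) in a conductor-like polarizable continuum model of water.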